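Let us put the step on the board and read it: `Fc1ccc([C:4]#[N+:6][N-:2][C:7]2=[C:5]([CH3:8])CCC2)cc1>>Fc1ccc(/[CH:4]=[N:6]/[N:2]=[C:7]2/CCC[C:5]2=[CH2:8])cc1`. C4 carries a para-fluorophenyl ring, and a triple bond joins it to N6, which bears the formal positive charge. N2 next to it bears the formal negative charge and sits on C7, a carbon of a five-membered ring. C7 is double-bonded to C5 in that ring, and C5 carries the methyl group, with C8 as its carbon and H8 among its hydrogens.

As drawn, from left to right, this step is a [1,6] shift of hydrogen from a methyl group, cis to the dipole on the far carbon of the vinyl group, to the nitrile carbon of an N-vinyl nitrile imine, giving an azine. This shift is one of two rival steps of this nitrile imine, and this calculation does not show it to beat the other, ring closure to a 4H-pyrazole.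

Now the bookkeeping of the drawing. The H8-C8 bond breaks and the H8-C4 bond forms. C8-C5 rises to a double bond, C5-C7 drops to a single bond, C7-N2 rises to a double bond, and C4-N6 drops to a double bond. How high is the barrier for this hydrogen to travel? Do the kinds of energy place one saddle point at one height or at several? And from which zero do we count?

To fix what we quote, here the level is ωB97M-V/def2-TZVP//B3LYP-D3(BJ)/def2-SVP in the gas phase, energies are told in electronic energy and a barrier is measured from the reactant at its lowest located minimum, save where something else is named. For this saddle point the calculation arrives at a barrier that comes to 25.1 kcal/mol in electronic energy above the reactant at its lowest located minimum at ωB97M-V/def2-TZVP//B3LYP-D3(BJ)/def2-SVP in the gas phase.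

Let us walk through the kinds of energy in turn. Zero-point energy comes next, and with it we have a barrier that comes to 22.7 kcal/mol in electronic energy with zero-point energy above the reactant at its lowest located minimum at ωB97M-V/def2-TZVP//B3LYP-D3(BJ)/def2-SVP in the gas phase. Enthalpy brings a barrier that comes to 21.6 kcal/mol in enthalpy above the reactant at its lowest located minimum at ωB97M-V/def2-TZVP//B3LYP-D3(BJ)/def2-SVP in the gas phase. Free energy brings a barrier that comes to 25.2 kcal/mol in free energy (harmonic, 1 atm) above the reactant at its lowest located minimum at ωB97M-V/def2-TZVP//B3LYP-D3(BJ)/def2-SVP in the gas phase.

The treatment of low modes after Grimme gives each vibration an entropy between that of a harmonic oscillator and that of a free rotor, nearer the rotor the softer the vibration, while zero-point energy and enthalpy stay harmonic. With that treatment we write down a barrier that comes to 24.3 kcal/mol in free energy (low modes after Grimme, 1 atm) above the reactant at its lowest located minimum at ωB97M-V/def2-TZVP//B3LYP-D3(BJ)/def2-SVP in the gas phase.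

Now the standard state. On the harmonic side we write a barrier that comes to 25.2 kcal/mol in free energy (harmonic, 1 M) above the reactant at its lowest located minimum at ωB97M-V/def2-TZVP//B3LYP-D3(BJ)/def2-SVP in the gas phase. Beside it goes a barrier that comes to 24.3 kcal/mol in free energy (low modes after Grimme, 1 M) above the reactant at its lowest located minimum at ωB97M-V/def2-TZVP//B3LYP-D3(BJ)/def2-SVP in the gas phase.

What about the starting point? One molecule reacts here, and each barrier so far starts from the reactant at its lowest located minimum. The minimum at the reactant end of the path is a starting point of its own, and from it the calculation has a barrier that comes to 24.5 kcal/mol in electronic energy above the minimum at the reactant end of the path at ωB97M-V/def2-TZVP//B3LYP-D3(BJ)/def2-SVP in the gas phase.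

Where does the step lead? The step brings a reaction energy that comes to -29.8 kcal/mol in electronic energy between the minima at the two ends of the path at ωB97M-V/def2-TZVP//B3LYP-D3(BJ)/def2-SVP in the gas phase. The geometry level has a reaction energy that comes to -24.1 kcal/mol in electronic energy between the minima at the two ends of the path at B3LYP-D3(BJ)/def2-SVP in the gas phase.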